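The forecaster of this case could see two drawn molecules, the list of bonds that change, the level and the medium, and it could see no number from the calculation. Partner A is `C[CH:9]=[C:2]=O`, which bears C2 and C9, and partner B is `COC([CH:8]=[O:1])OC`, which bears O1 and C8. The drawn reaction joins the two molecules by two new bonds: C9-C8 forms and C2-O1 forms. The drawn product holds a ring of four atoms. The methyl group stands on C9 and the dimethoxymethyl group stands on C8. Both C9-C2 and C8-O1 are drawn as double bonds in the reactants, and each drops to a single bond in the product. Nothing in these drawings gives an energy, a length at the saddle point or the position of that saddle point on the path.

From these structures the forecaster reasoned that C2 would be the electrophilic end of partner A. It reasoned that O1 would be the nucleophilic end of partner B and that C9 would be the nucleophilic end of partner A. The forecaster expected C2-O1 to be fairly short at the transition state. It expected C9-C8 to be still long there and only beginning to form. The forecaster pictured a transition state with partial zwitterionic character. Positive charge was expected to build on C8. The forecaster argued that the dimethoxymethyl group would withdraw electrons from C8 through its two oxygens and would thereby raise the barrier. It thought that the methyl group on C9 would add mildly to the nucleophilic character of that end. The forecaster reasoned that the gas phase would offer such a transition state no stabilisation from a solvent, and that no catalyst would help either. The forecaster guessed a figure for the barrier on those grounds. The forecaster concluded from the two lengths that the transition state would be central.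

The calculation speaks to each of these matters in turn. For everything that comes from it, the level is B3LYP-D3(BJ)/def2-SVP in the gas phase and the energies are given in electronic energy, unless something else is named; a barrier is counted from the separated molecules. Across the step, the path has a single stage. The two ends of that path stand apart by a reaction energy in electronic energy between the separate, relaxed molecules of the two sides at B3LYP-D3(BJ)/def2-SVP in the gas phase that comes to -39.2 kcal/mol.

Next comes the height of the climb between those ends. The 17.4 kcal/mol of electronic energy to distort partner A, the 8.0 kcal/mol of electronic energy to distort partner B and the electronic interaction energy of -8.7 kcal/mol between them add up to the barrier of 16.7 kcal/mol in electronic energy above the separated molecules at B3LYP-D3(BJ)/def2-SVP in the gas phase. The blind forecast of 27.0 kcal/mol for the barrier in electronic energy above the separated molecules at B3LYP-D3(BJ)/def2-SVP in the gas phase lies 10.3 kcal/mol over the calculated value.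

The geometry of the saddle point is the following matter. The optimised structure has a single imaginary frequency of 465i cm-1. In that mode, C9-C8 makes up 26% of the stretching of the two forming bonds in the imaginary mode, and C2-O1 makes up 74% of the stretching of the two forming bonds in the imaginary mode. For the carbon-carbon bond, the calculation finds a C9-C8 distance of 2.27 Å at the transition state, and the path ends with a C9-C8 distance of 1.55 Å at the product end of the path. The blind forecast of 2.35 Å for C9-C8 at the transition state is 0.08 Å longer than the calculated value and counts as a hit. The carbon-oxygen bond has a C2-O1 distance of 1.85 Å, on the way to a C2-O1 distance of 1.37 Å at the product end of the path. The blind forecast of 1.80 Å for C2-O1 at the transition state is 0.05 Å shorter than the calculated value and counts as a hit.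

For the look of the saddle point, bond orders are Wiberg bond orders in the IAO basis and charges are IAO charges. Between the partners, partner A has given up 0.05 e of charge at the transition state, and partner B has taken up 0.05 e of charge at the transition state. The two new bonds have a bond order of 0.33 for C9-C8 at the transition state and a bond order of 0.38 for C2-O1. The two drawn double bonds stand at a bond order of 1.38 for C9-C2 and a bond order of 1.44 for C8-O1. C9-C8 stands at 33% of its change in bond order, and C2-O1 stands at 37% of its change in bond order. On average the two forming bonds stand at 35% of their change in bond order. C2-O1 and C9-C8 are about equally far along at the transition state. The blind forecast that the transition state would be central does not hold: the saddle point is early.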